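`Oc1ccc([C@H:8]2[CH:3]=[CH:9][CH2:4]2)cc1>>Oc1ccc(/[CH:8]=[CH:3]/[CH:9]=[CH2:4])cc1`

`CC(C)(C)O[C@H:8]1[CH:3]=[CH:9][CH2:4]1>>CC(C)(C)O/[CH:8]=[CH:3]/[CH:9]=[CH2:4]`

As drawn, from left to right, either reaction is an electrocyclic ring opening of a cyclobutene.

In the 4-hydroxyphenyl member and the tert-butoxy member alike, the starting molecule is a cyclobutene: a four-membered carbon ring with one double bond in it and a single substituent on a saturated ring carbon. The ring runs C8, C3, C9, C4 and back to C8. C3 and C9 carry the ring double bond, C4 is an unsubstituted methylene carbon, and C8 bears one hydrogen and the substituent. The same changes take place in the two reactions. The C8-C4 bond breaks. C3-C9 drops to a single bond. C8-C3 rises to a double bond, and C9-C4 rises to a double bond. The one group that differs stands directly on C8, an atom of the breaking bond. In the 4-hydroxyphenyl member it is a benzene ring joined to C8 through a ring carbon, with a hydroxyl group at the para position to that link. In the tert-butoxy member it is an oxygen joined to C8 and to a quaternary carbon carrying three methyl groups. Each product is an open chain of the four carbons, a conjugated diene with C4 as its terminal methylene and the group on C8, and its C8-C3 double bond is drawn trans.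

All barriers here are electronic energies from one level, B3LYP-D3(BJ)/def2-SVP; each structure is the one optimised in the gas phase, with the solvent model added by a single-point calculation; a gap is called only where it is larger than 1.0 kcal/mol; a barrier means, for both members, the height above the reactant at its lowest located minimum. In the gas phase the calculation gives 26.5 kcal/mol for the 4-hydroxyphenyl member and 23.4 kcal/mol for the tert-butoxy member; the gap is 3.1 kcal/mol, and the lower barrier is the tert-butoxy member's. The barriers in a conductor-like polarizable continuum model of toluene are 26.4 kcal/mol for the 4-hydroxyphenyl member and 23.3 kcal/mol for the tert-butoxy member; the gap is 3.1 kcal/mol, and the lower barrier is the tert-butoxy member's. With the change of medium the 4-hydroxyphenyl member's barrier moves by -0.1 kcal/mol and the tert-butoxy member's by -0.1 kcal/mol: taken as the tert-butoxy member's barrier less the 4-hydroxyphenyl member's, the gap is -3.1 kcal/mol before the change and after, the same to the tenth. For the 177 pairs counted in this class, which 120 reactions make up, 0.1 kcal/mol is the median size of a barrier's move and 0.1 kcal/mol that of a gap's; eight of ten gaps move by 0.2 kcal/mol or less; 110 of the pairs have a gap that is called in the gas phase: in the conductor-like model of toluene the order is kept in 108 of these, turned round in none and too close to call in 2; the count takes in this pair too. With a further pair of the class in view, carry the gap over from the gas phase to the conductor-like model of toluene unchanged and allow 0.2 kcal/mol, which covers eight cases of ten; the barriers themselves move no further in this class: 0.1 kcal/mol in the median against 0.1 kcal/mol; these numbers are on the change of medium alone, not on how true the continuum model is. For this pair the gap's move is 0.0 kcal/mol: within the 0.2 kcal/mol that covers eight cases of ten; the order of the two holds, with the tert-butoxy member the lower in the gas phase as in the conductor-like model of toluene.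

How often such an estimate holds was counted on some computed cases of the class; for further cases it may hold less often.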